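`[N-:2]=[N+:9]=[O:5].C[C:8](CC#N)=[CH2:3]>>C[C@:8]1(CC#N)[N:2]=[N:9][O:5][CH2:3]1`

`[N-:2]=[N+:9]=[O:5].CC(C)(C)O[C:8](C)=[CH2:3]>>CC(C)(C)O[C@:8]1(C)[N:2]=[N:9][O:5][CH2:3]1`

One class holds both reactions shown: taken from left to right as drawn, either one is a 1,3-dipolar cycloaddition of nitrous oxide to an alkene.

Both reactions have nitrous oxide on the left-hand side: a chain of N2, N9 and O5 with N9 at its centre, N9 formally positive and N2 formally negative. Each left-hand side also holds an alkene whose terminal methylene carbon, C3, is double-bonded to C8, and C8 also bears a methyl group. The right-hand side of each reaction is one molecule, a five-membered ring that runs from C8 through N2, N9, O5 and C3 back to C8, and it carries no formal charges. What the right-hand side has and the left-hand side has not is the same in both reactions: O5-C3 forms and N2-C8 forms. No connection between two atoms is gone outright; O5-N9 drops to a single bond, and C3-C8 drops to a single bond. The one group that is changed sits on C8. The cyanomethyl member has there a methylene carbon bearing a cyano group, with the cyano group one atom removed from C8; the tert-butoxy member has an oxygen bearing a tert-butyl group. On each side of each reaction this group is bonded directly to C8, an atom whose bonds change.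

Right-hand side less left-hand side, taken between the separate, relaxed molecules of the two sides: that is either member's reaction energy; which member has the lower, that is the more negative, reaction energy is said only for differences above 1.0 kcal/mol; neither the level nor the medium changes: each number is a reaction energy at B3LYP-D3(BJ)/def2-SVP in the gas phase; the four numbers rest on the structures optimised at B3LYP-D3(BJ)/def2-SVP, on which the harmonic frequencies are computed at the same level; in the free energies the temperature is 298.15 K and each molecule is an ideal gas at 1 atm; two molecules end as one in both reactions: translation and rotation are given up for vibration, a loss of entropy that the free energy counts and the electronic energy does not.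

The reaction energies in electronic energy are -6.8 kcal/mol (the cyanomethyl member) and -5.0 kcal/mol (the tert-butoxy member), so that the cyanomethyl member lies 1.8 kcal/mol lower.

For the reaction energy in free energy the calculation returns 7.4 kcal/mol for the cyanomethyl member and 10.2 kcal/mol for the tert-butoxy member: the cyanomethyl member is lower in reaction energy by 2.8 kcal/mol.

The difference, the tert-butoxy member's reaction energy less the cyanomethyl member's, is itself a reaction energy: that of a formal exchange, the tert-butoxy member's reaction run forwards and the cyanomethyl member's run backwards.

On going from electronic energy to free energy the reaction energy of the cyanomethyl member shifts by +14.2 kcal/mol, the one of the tert-butoxy member by +15.2 kcal/mol; with its sign, the difference is +1.8 kcal/mol before and +2.8 kcal/mol after the change, 1.0 kcal/mol apart.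

For this class the count runs over 242 pairs, which draw on 211 reactions: signs aside, the median is 14.5 kcal/mol for a reaction energy's shift and 0.4 kcal/mol for a difference's change, and 0.9 kcal/mol bounds the change in eight pairs out of ten; a lower member can be named in electronic energy in 177 pairs: in free energy the same member is lower in 162, the other in none, and the call is too close in 15; this pair is one of the pairs counted for the class.

For a pair of the class that was not counted, the difference in electronic energy is kept as the estimate in free energy, with 0.9 kcal/mol either way covering eight cases out of ten; the ranking is kept in 162 of 177 ranked pairs; single reaction energies are shifted at least twice as much, 14.5 kcal/mol against 0.4 kcal/mol in the median; the accuracy of the harmonic treatment is not what these counts test.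

Carried over unchanged, this pair's difference would be off by 1.0 kcal/mol, outside the 0.9 kcal/mol allowed; in electronic energy as in free energy, the lower reaction energy belongs to the cyanomethyl member.

How often such an estimate holds was counted on some computed cases of the class; for further cases it may hold less often.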